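`C[C:7]([CH3:6])=[C:2](C)[CH-:9][N+:3]#[C:1]C#N`

The two reactions differ in a single group, the one on C1: a cyano group in `CC(C)=C(C)[CH-][N+]#CC#N` and a 3-furyl group in `CC(C)=C(C)[CH-][N+]#Cc1ccoc1`. The rest of the skeleton is identical. The cyano member reacts as drawn in `C[C:7]([CH3:6])=[C:2](C)[CH-:9][N+:3]#[C:1]C#N>>C[C:7](=[CH2:6])/[C:2](C)=[CH:9]\[N:3]=[CH:1]\C#N`, and the 3-furyl member as drawn in `C[C:7]([CH3:6])=[C:2](C)[CH-:9][N+:3]#[C:1]c1ccoc1>>C[C:7](=[CH2:6])/[C:2](C)=[CH:9]\[N:3]=[CH:1]\c1ccoc1`. In both, C6 is a methyl carbon on C7, and C1 stands at the far end of the chain C6, C7, C2, C9, N3. H6 travels from one end of that chain to the other: H6-C6 breaks and H6-C1 forms. Along the way, C6-C7 rises to a double bond, C7-C2 drops to a single bond, C2-C9 rises to a double bond and N3-C1 drops from a triple to a double bond. The varied group is therefore attached directly to an atom that gains a bond in this step.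

What does the exchange of this group do to the barrier? What happens at the transition state, at C1 and at C6? Where does the step end?

The setting, unless another is named: electronic energy, ωB97M-V/def2-TZVP//B3LYP-D3(BJ)/def2-SVP, the gas phase, with a barrier measured from the reactant at its lowest located minimum. The calculation finds that going from the cyano member to the 3-furyl member lowers the barrier in electronic energy above the reactant at its lowest located minimum at ωB97M-V/def2-TZVP//B3LYP-D3(BJ)/def2-SVP in the gas phase by 2.4 kcal/mol, from 16.6 kcal/mol to 14.2 kcal/mol.

The transition states come next. Charges are IAO charges and bond orders are Wiberg bond orders in the IAO basis, at B3LYP-D3(BJ)/def2-SVP. The varied group stands on C1. The bond to ask about is therefore the new one at that atom, H6-C1, and then the one that breaks at the opposite end of the chain, H6-C6. In the optimised structures, H6-C1 at the transition state of the cyano member, 1.44 Å, is longer than H6-C6, 1.29 Å. For the other member, H6-C6 at the transition state of the 3-furyl member, 1.29 Å, is shorter than H6-C1, 1.45 Å. Set side by side, the two members are about the same in the H6-C1 distance, the H6-C6 distance, the charge on H6 and the charge on C6, all at the transition state.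

How evenly do the two bonds to H6 change in each member? Here H6-C6 and H6-C1 are about equally far along at the transition state of the cyano member, and at the transition state of the 3-furyl member, H6-C6 and H6-C1 are about equally far along. On the path as a whole, the transition state is central in both members.

The atom that carries the varied group remains to be examined. At C1, the charge on C1 at the transition state of the 3-furyl member, 0.00 e, is more positive than that at the transition state of the cyano member, -0.03 e.

At the end of the step, the former H6 sits on C1 in both products, and the reaction energy in electronic energy between the reactant and the product, each at its lowest located minimum at ωB97M-V/def2-TZVP//B3LYP-D3(BJ)/def2-SVP in the gas phase for the cyano member, -24.3 kcal/mol, is higher than that for the 3-furyl member, -28.8 kcal/mol.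

How far does the effect on the barrier hang on the level of theory? In the calculation, the barrier in electronic energy above the reactant at its lowest located minimum at B3LYP-D3(BJ)/def2-SVP in the gas phase for the cyano member, 13.9 kcal/mol, is higher than that for the 3-furyl member, 11.5 kcal/mol.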